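Let us start with the two ends of the chain in `C/[CH:6]=[CH:2]/[CH2:3][CH2:1]/[CH:8]=[CH:7]/c1ccc(Br)cc1>>C[C@@H:6]([CH:2]=[CH2:3])[C@H:7](c1ccc(Br)cc1)[CH:8]=[CH2:1]`. C6 carries a methyl group, C7 carries a bromophenyl ring, and C3 and C1 in the middle are methylene carbons. C6 and C2 share one double bond, and C8 and C7 share the other. Reading across to the right-hand side, C6-C7 is the new bond and C3-C1 is lost. C2-C3 rises to a double bond, C1-C8 rises to a double bond, and C6-C2 and C8-C7 each drop to a single bond. As drawn, from left to right, this step is a Cope rearrangement.

At the saddle point the reacting atoms form a ring of six atoms, in a boat. That saddle point and the minima on both sides were optimised at B3LYP-D3(BJ)/def2-SVP, and every other level we take up is a single point on those geometries. How high is the barrier, what is the reaction energy, and how far do these numbers differ from level to level?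

The level is B3LYP-D3(BJ)/def2-SVP in the gas phase, the energies are given in electronic energy and a barrier is counted from the reactant at its lowest located minimum, unless something else is named. The calculation gives a barrier of 39.5 kcal/mol in electronic energy above the reactant at its lowest located minimum at B3LYP-D3(BJ)/def2-SVP in the gas phase. Beside it stands an 8.1 kcal/mol reaction energy in electronic energy between the reactant and the product, each at its lowest located minimum at B3LYP-D3(BJ)/def2-SVP in the gas phase.

Now we take the other levels one name at a time. Our next stop is a barrier of 46.0 kcal/mol in electronic energy above the reactant at its lowest located minimum at B3LYP/def2-SVP//B3LYP-D3(BJ)/def2-SVP in the gas phase. The step here carries a 12.4 kcal/mol reaction energy in electronic energy between the reactant and the product, each at its lowest located minimum at B3LYP/def2-SVP//B3LYP-D3(BJ)/def2-SVP in the gas phase. Written as a shift, set against B3LYP-D3(BJ)/def2-SVP, B3LYP/def2-SVP//B3LYP-D3(BJ)/def2-SVP raises the barrier, counted from the reactant at its lowest located minimum, by 6.5 kcal/mol; both barriers are in electronic energy in the gas phase.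

Changing the basis set takes us to a barrier of 46.4 kcal/mol in electronic energy above the reactant at its lowest located minimum at B3LYP/6-31G(d)//B3LYP-D3(BJ)/def2-SVP in the gas phase. For the whole step we write down a 12.6 kcal/mol reaction energy in electronic energy between the reactant and the product, each at its lowest located minimum at B3LYP/6-31G(d)//B3LYP-D3(BJ)/def2-SVP in the gas phase. As a shift, set against B3LYP-D3(BJ)/def2-SVP, B3LYP/6-31G(d)//B3LYP-D3(BJ)/def2-SVP raises the barrier, counted from the reactant at its lowest located minimum, by 6.9 kcal/mol; both barriers are in electronic energy in the gas phase.

Another functional and another basis set come next, with a barrier of 42.9 kcal/mol in electronic energy above the reactant at its lowest located minimum at PBE0-D3(BJ)/def2-TZVP//B3LYP-D3(BJ)/def2-SVP in the gas phase. Alongside it we note an 8.1 kcal/mol reaction energy in electronic energy between the reactant and the product, each at its lowest located minimum at PBE0-D3(BJ)/def2-TZVP//B3LYP-D3(BJ)/def2-SVP in the gas phase. On the board, set against B3LYP-D3(BJ)/def2-SVP, PBE0-D3(BJ)/def2-TZVP//B3LYP-D3(BJ)/def2-SVP raises the barrier, counted from the reactant at its lowest located minimum, by 3.4 kcal/mol; both barriers are in electronic energy in the gas phase.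

One name remains, and the calculation gives a barrier of 48.5 kcal/mol in electronic energy above the reactant at its lowest located minimum at ωB97X-D/def2-SVP//B3LYP-D3(BJ)/def2-SVP in the gas phase. For the step we add a 6.7 kcal/mol reaction energy in electronic energy between the reactant and the product, each at its lowest located minimum at ωB97X-D/def2-SVP//B3LYP-D3(BJ)/def2-SVP in the gas phase. We close the column with the shift: set against B3LYP-D3(BJ)/def2-SVP, ωB97X-D/def2-SVP//B3LYP-D3(BJ)/def2-SVP raises the barrier, counted from the reactant at its lowest located minimum, by 9.0 kcal/mol; both barriers are in electronic energy in the gas phase.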